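`C[C:1](/[C:9](N)=[CH:7]/N)=[C:6](/C)N`

Let us start with what is on the board. We have an open chain of four carbons, running C6, C1, C9, C7. C6 carries a methyl group and an amino group. C1 carries a methyl group. C9 carries an amino group, and C7 carries an amino group and one hydrogen. C6 is double-bonded to C1, C1 is single-bonded to C9, and C9 is double-bonded to C7, so the chain holds two carbon-carbon double bonds joined by one single bond. Here is the step as drawn: `C[C:1](/[C:9](N)=[CH:7]/N)=[C:6](/C)N>>C[C:1]1=[C:9](N)[CH:7](N)[C:6]1(C)N`.

What does the right-hand side demand of us? The drawn product holds a four-membered ring. Its members are C1, C9, C7 and C6, so the two ends of the chain have to meet. C6-C7 is the one new bond, and no bond breaks. C9-C7 drops to a single bond, C1-C6 drops to a single bond, and C9-C1 rises to a double bond. Each of the three amino groups stays on its carbon, and so does each methyl group.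

Now for what one might foresee from these drawings alone. The forecaster reasoned that an open conjugated diene should be more stable than a four-membered ring with one double bond. It reasoned that the amino groups would lose much of their conjugation, since two of them would end up on saturated ring carbons. The forecaster concluded that the step would be clearly endothermic. Such a closure should have a transition state resembling the product, and the forecaster concluded that it would be late. For the height of the barrier the forecaster reasoned from parent diene closures. It reasoned that the amino groups should lower the barrier somewhat, and it reasoned that the endothermic balance would stand against that. The forecaster pictured a single concerted stage with one transition state and no intermediate.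

Now we take up the calculation and walk the path from the reactant end. What follows is electronic energy at B3LYP-D3(BJ)/def2-SVP in the gas phase wherever nothing else is named, with each barrier counted from the minimum at the reactant end of the path. By bond order is meant the Wiberg bond order in the IAO basis, by charge the IAO charge.

How is the path built? The blind forecast that the path would run in one stage holds: the path runs in one stage.

We put our finger on the gap between C6 and C7, the two atoms that have to meet. 26% into the stretch of the path in which the bonds change, the electronic energy at B3LYP-D3(BJ)/def2-SVP in the gas phase stands at 19.2 kcal/mol above the minimum at the reactant end of the path; C6-C7 is 2.55 Å long (bond order 0.15).

Next we move our finger up to the top of the climb. For the transition state the calculation gives a barrier of 28.6 kcal/mol in electronic energy above the minimum at the reactant end of the path at B3LYP-D3(BJ)/def2-SVP in the gas phase. Right beside it on the board we write a barrier of 30.5 kcal/mol in electronic energy above the minimum at the reactant end of the path at ωB97M-V/def2-TZVP//B3LYP-D3(BJ)/def2-SVP in the gas phase. The blind forecast of 38.0 kcal/mol for the barrier in electronic energy above the minimum at the reactant end of the path at B3LYP-D3(BJ)/def2-SVP in the gas phase came out 9.4 kcal/mol too high.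

Where on the stretch does the top lie? The transition state comes at 58% of the stretch of the path in which the bonds change. The blind forecast that the transition state would be late does not hold: judged by how far the bond changes have come, the transition state is central.

We go over the top and look at the same two carbons at the last point of the stretch. 100% into the stretch of the path in which the bonds change, the electronic energy at B3LYP-D3(BJ)/def2-SVP in the gas phase stands at 13.6 kcal/mol above the minimum at the reactant end of the path; C6-C7 is 1.64 Å long (bond order 0.86). At 100% of that stretch the path is not yet at its end: the energy there lies 3.9 kcal/mol above the minimum at the product end of the path. The step has a reaction energy of 9.7 kcal/mol in electronic energy between the minima at the two ends of the path at B3LYP-D3(BJ)/def2-SVP in the gas phase.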